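Question: in the step `[CH:4]#[N+:3][O-:2].O=C1CCC[C:1](Cl)=[CH:7]1>>O=C1CCC[C@:1]2(Cl)[CH:4]=[N:3][O:2][C@H:7]12`, which bonds change, in which ring of atoms, and how high is the barrier?

The ring of atoms in which the bonds change is, at the saddle point, a ring of five: C4, N3, O2, C7 and C1. Three of them belong to the nitrile oxide `[CH:4]#[N+:3][O-:2]`: C4 carries one hydrogen and a triple bond to N3, N3 bears the formal plus charge, and O2, bound to N3, bears the formal minus charge. The other two belong to the cyclic ketone `O=C1CCC[C:1](Cl)=[CH:7]1`. The carbocycle of this ketone is six-membered as drawn, and it holds one carbon-carbon double bond. C7 carries one hydrogen and stands next to the carbonyl carbon; C1 carries the chlorine and is tied back to the carbonyl carbon through three methylene groups.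

The product `O=C1CCC[C@:1]2(Cl)[CH:4]=[N:3][O:2][C@H:7]12` tells which end goes where: C4 is bound to C1, and O2 is bound to C7. So C4-C1 forms and O2-C7 forms, two new bonds that close a new ring on the carbocycle. C1-C7 drops to a single bond. C4-N3 drops to a double bond, and N3 and O2 end up with no formal charge. N3-O2 is drawn single on both sides. C1 now has four single bonds, to chlorine, C4, C7 and a methylene group; C7 has four, to hydrogen, O2, C1 and the carbonyl carbon. Both carbons are drawn as stereocentres in the product. The chlorine stays on C1, the carbonyl group is untouched, and C4 keeps its hydrogen. All atoms of both partners stand in the one product. What remains is the barrier of this step.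

No structure was relaxed in a solvent: each number there rests on single points at the gas-phase geometries and is set against the gas phase; energies are electronic, at B3LYP-D3(BJ)/def2-SVP, the barrier counted from the complex of the two partners; 0.5 kcal/mol or less counts as about the same. The calculation gives the step a barrier of 20.1 kcal/mol in the gas phase. In acetonitrile the conductor-like model lowers the barrier by 0.2 kcal/mol and SMD lowers it by 0.6 kcal/mol: the first counts as about the same as in the gas phase. In toluene the conductor-like model lowers the barrier by 0.1 kcal/mol and SMD lowers it by 0.1 kcal/mol: both count as about the same as in the gas phase. Between the two solvents in the conductor-like model the barrier differs by 0.1 kcal/mol, which counts as about the same. Charges are IAO charges. The labelled atoms are C4, N3 and O2 of the nitrile oxide and the double-bond carbons C1 and C7 of the ketone; at them C4-C1 and O2-C7 form, C4-N3 drops to a double bond and C1-C7 drops to a single bond. Signs aside, the labelled atoms bear 0.32 e less charge at the transition state than at the reactant end of the path. Of every 100 steps computed alike whose labelled atoms bear over 0.10 e less charge, signs aside, at the transition state, acetonitrile in the conductor-like model lowers the barrier in 31, leaves it about the same in 36 and raises it in 33: this step is one of the 36 with about the same barrier; in SMD acetonitrile lowers this step's barrier.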